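`CO[B:2](OC)[CH2:8]/[CH:3]=[CH:5]/Cl.C=C[CH:9]=[O:7]`

Two bonds have to be made, C5-C9 and B2-O7, and one bond, C8-B2, has to be broken. The reactants are the boronate `CO[B:2](OC)[CH2:8]/[CH:3]=[CH:5]/Cl` and the aldehyde `C=C[CH:9]=[O:7]`; the product is `C=C[C@@H:9]([C@H:5](Cl)[CH:3]=[CH2:8])[O:7][B:2](OC)OC`. In the boronate, B2 is bonded to the methylene carbon C8, C8 to C3, and C3 is doubly bonded to C5, which bears the chlorine. In the aldehyde, C9 is doubly bonded to O7. As drawn, C3-C8 rises to a double bond, C5-C3 drops to a single bond, and O7-C9 drops to a single bond. All six reacting atoms take part in the same step, and at the transition state they form a ring of six atoms in a chair shape. How high does this saddle point lie, and above what? One saddle point can carry several barriers, each of them correct, and the convention has to be settled at the outset: unless something else is named, an energy here is an electronic energy at ωB97M-V/def2-TZVP on geometries from B3LYP-D3(BJ)/def2-SVP in the gas phase, and a barrier is counted from the separated molecules. With that convention the chair is reached over a barrier of 5.5 kcal/mol in electronic energy above the separated molecules at ωB97M-V/def2-TZVP//B3LYP-D3(BJ)/def2-SVP in the gas phase. What does the count give when it starts at another zero? The two partners form a complex on the way to the ring, and from that minimum the climb comes out as a barrier of 14.1 kcal/mol in electronic energy above the complex of the two partners at ωB97M-V/def2-TZVP//B3LYP-D3(BJ)/def2-SVP in the gas phase. How far apart do the two zeros lie at the level of the geometry itself? There, counted from the complex of the two partners the barrier in electronic energy at B3LYP-D3(BJ)/def2-SVP in the gas phase is 11.6 kcal/mol higher than counted from the separated molecules. The depth of the complex is no sharp number here: in a double-zeta basis close partners borrow each other's basis functions, and that lowers both the complex and the transition state by a few kcal/mol against the separated molecules. The remaining question is what other levels make of the same structures. Side by side, on the geometries optimised at B3LYP-D3(BJ)/def2-SVP, the saddle point's and those of the minima on both sides, the barrier in electronic energy above the separated molecules in the gas phase comes to -1.7 kcal/mol at B3LYP-D3(BJ)/def2-SVP, 2.4 kcal/mol at M06-2X/6-311+G(d,p), -4.4 kcal/mol at PBE0-D3(BJ)/def2-SVP, 9.5 kcal/mol at ωB97X-D/def2-TZVP and 5.5 kcal/mol at ωB97M-V/def2-TZVP. Each of these can be set against the geometry's own level. In the calculation, going from B3LYP-D3(BJ)/def2-SVP to PBE0-D3(BJ)/def2-SVP//B3LYP-D3(BJ)/def2-SVP, in electronic energy in the gas phase, lowers the barrier, counted from the separated molecules, by 2.8 kcal/mol. By contrast, going from B3LYP-D3(BJ)/def2-SVP to M06-2X/6-311+G(d,p)//B3LYP-D3(BJ)/def2-SVP, in electronic energy in the gas phase, raises the barrier, counted from the separated molecules, by 4.1 kcal/mol. Finally, going from B3LYP-D3(BJ)/def2-SVP to ωB97X-D/def2-TZVP//B3LYP-D3(BJ)/def2-SVP, in electronic energy in the gas phase, raises the barrier, counted from the separated molecules, by 11.1 kcal/mol.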